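`COC[N:3]=[N+:8]=[N-:1].C/[CH:5]=[CH:4]\[N+](=O)[O-]>>COC[N:3]1[N:8]=[N:1][C@H:4]([N+](=O)[O-])[C@@H:5]1C`

`C[N:3]=[N+:8]=[N-:1].C/[CH:5]=[CH:4]\[N+](=O)[O-]>>C[N:3]1[N:8]=[N:1][C@H:4]([N+](=O)[O-])[C@@H:5]1C`

Read from left to right, both reactions drawn here are of one class: each is a 1,3-dipolar cycloaddition of an azide to an alkene.

The single change between the two structures lies on N3: the methoxymethyl member carries a methoxymethyl group there, and the methyl member carries a methyl group. N3 is the azide nitrogen that gains a bond in the reaction, which places the changed group directly on a reacting atom. In the methoxymethyl member, a methylene carbon links N3 to the ether oxygen. Each member starts from an organic azide, with the nitrogen chain N3, N8, N1, and the same alkene, nitropropene. In this alkene, C4 bears the nitro group and C5 bears a methyl group, the two standing cis across the double bond. In both members N3-C5 forms and N1-C4 forms, and no bond is drawn as breaking. N3-N8 drops to a single bond, and C5-C4 drops to a single bond. Each product is a five-membered ring, a triazoline, made of N3, N8, N1, C4 and C5, with a double bond between N8 and N1. On this ring C4 carries the nitro group, C5 carries the methyl group of the alkene, and N3 carries the group that differs. C4 and C5 are stereocentres.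

No structure is optimised anew for either level: the geometries are those of B3LYP-D3(BJ)/def2-SVP; at 1.0 kcal/mol or less a gap counts as too close to call; for either member a barrier is the height above the separated molecules; the barriers are told in electronic energy, in the gas phase.

The methoxymethyl member's barrier stands at 19.0 kcal/mol and the methyl member's at 18.5 kcal/mol at B3LYP/def2-SVP: the two lie 0.5 kcal/mol apart, too close to call.

At B3LYP-D3(BJ)/def2-SVP one finds a barrier of 10.3 kcal/mol for the methoxymethyl member and of 11.6 kcal/mol for the methyl member: the two lie 1.3 kcal/mol apart, and the methoxymethyl member has the lower barrier.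

Between B3LYP/def2-SVP and B3LYP-D3(BJ)/def2-SVP the two barriers move by -8.7 kcal/mol (the methoxymethyl member) and -6.9 kcal/mol (the methyl member); the methyl member's barrier less the methoxymethyl member's makes a gap of -0.5 kcal/mol before the change and of +1.3 kcal/mol after, a move of 1.8 kcal/mol.

Across 490 counted pairs of 505 reactions in this class, the same change of level moves a barrier by 7.5 kcal/mol in the median and a pair's gap by 0.6 kcal/mol, sizes without sign; eight of ten gaps move by 1.3 kcal/mol or less; among the 267 pairs with a called gap at B3LYP/def2-SVP the order is the same at B3LYP-D3(BJ)/def2-SVP for 218, the other way round for 1 and too close to call for 48; this pair is one of those counted.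

Where a further pair of the class comes in, take the gap at B3LYP/def2-SVP as the estimate of the gap at B3LYP-D3(BJ)/def2-SVP, usually to within 1.3 kcal/mol; the barriers themselves move at least twice as far: 7.5 kcal/mol in the median against 0.6 kcal/mol; none of these numbers says how accurate either level is.

This pair's gap moves by 1.8 kcal/mol, beyond the 1.3 kcal/mol that eight of ten keep; too close to call at B3LYP/def2-SVP, the pair's order is called at B3LYP-D3(BJ)/def2-SVP: the methoxymethyl member has the lower barrier.

How often such an estimate holds was counted on some computed cases of the class; for further cases it may hold less often.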